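Bonds to make and break in `Clc1ccccc1[C:7]#[N+:1][O-:9].COC(=O)[C:4]#[C:5]C(F)(F)F>>COC(=O)[c:4]1[c:7](-c2ccccc2Cl)[n:1][o:9][c:5]1C(F)(F)F`: C7-C4 and O9-C5 are the two to make, and none is marked to break outright. The step drawn here, read from left to right, is a 1,3-dipolar cycloaddition of a nitrile oxide to an alkyne.

Notes to self on the partners. The left molecule, `[O-:9][N+:1]#[C:7]c1ccccc1Cl`, is the nitrile oxide: a chain of three atoms, C7, N1 and O9, with a triple bond C7-N1 and a single bond N1-O9 as drawn. N1 carries the formal plus charge and O9 the formal minus charge. C7 has one substituent, a benzene ring, and that ring has a chlorine on the carbon next to the one joined to C7. The second molecule, `COC(=O)[C:4]#[C:5]C(F)(F)F`, is an alkyne whose triple bond joins C4 and C5. Neither carbon has a hydrogen. C4 bears the methyl ester group through its carbonyl carbon, and C5 bears the trifluoromethyl group.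

The chain reacts through its two ends, C7 and O9, and the alkyne through C4 and C5. The pairing as drawn is C7 with C4, the ester-bearing carbon, and O9 with C5, the carbon with the trifluoromethyl group. At the saddle point the reacting atoms form a ring of five atoms. Both triple bonds are given up: with the product ring written in alternating bonds, C7-N1 drops to a double bond and C4-C5 drops to a double bond. N1 and O9 remain bonded.

The product, `COC(=O)[c:4]1[c:7](-c2ccccc2Cl)[n:1][o:9][c:5]1C(F)(F)F`, is an isoxazole: a new five-membered ring, closed by C7-C4 and O9-C5, with C7 bearing the chlorophenyl group, C4 the ester group and C5 the trifluoromethyl group, and with the formal charges on N1 and O9 gone.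

In this class two molecules meet at the saddle point; level, geometries and harmonic frequencies: B3LYP-D3(BJ)/def2-SVP; ideal gases, 298.15 K, 1 atm each; barriers count from the separated molecules. From electronic to Gibbs free energy a barrier adds three changes: zero-point energy, thermal enthalpy, and entropy times minus the temperature. In electronic energy 3.6 kcal/mol, in free energy 18.8 kcal/mol: this reaction's correction comes to +15.2 kcal/mol. By itself the entropy term is +15.0 kcal/mol: two molecules that moved freely are one unit at the saddle point, and that motion is now vibration. In the 118 reactions counted for this class the median correction is +13.4 kcal/mol, four in five from +11.8 kcal/mol to +15.2 kcal/mol; here it lies at the upper end of that range. For a further reaction of the class: its electronic barrier plus 13.4 kcal/mol, margin 1.8 kcal/mol: enough in at least four of five counted reactions. Here: 17.0 kcal/mol by the sum, 18.8 kcal/mol by the calculation: 1.8 kcal/mol apart, inside the margin.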